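A: For `[CH2:3]=[CH2:4].C/[C:6](=[CH:10]/[CH2:2][OH:9])[NH2:11]>>[H]/[N:11]=[C:6](/C)[CH:10]=[CH2:2].[CH3:3][CH2:4][OH:9]`, how high is the barrier, and how far does the number differ from level to level?

B: Start with the bonds. Two bonds have to form, C3-H11 and C4-O9, and two have to break, H11-N11 and O9-C2. So H11 moves from N11 to C3, and O9 moves from C2 to C4. Along the chain, C6-N11 rises to a double bond, C6-C10 drops to a single bond, and C10-C2 rises to a double bond. In the other partner, C4-C3 drops to a single bond. Now count the atoms involved: C3, C4, O9, C2, C10, C6, N11 and H11. At the saddle point these reacting atoms form a ring of eight atoms.

The saddle point and the minima on both sides were optimised at B3LYP-D3(BJ)/def2-SVP, and every other level here is a single point on those geometries. That leaves three questions. How high is the barrier at the level of the geometry? What does M06-2X/def2-TZVP give on the same structures? And what does ωB97M-V/def2-TZVP give?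

Before any energy, the convention: the level is B3LYP-D3(BJ)/def2-SVP in the gas phase and the energies are given in electronic energy, unless something else is named; a barrier is counted from the separated molecules. For the first question, the calculation gives a barrier in electronic energy above the separated molecules at B3LYP-D3(BJ)/def2-SVP in the gas phase that comes to 55.7 kcal/mol. The step as a whole comes with a reaction energy in electronic energy between the separate, relaxed molecules of the two sides at B3LYP-D3(BJ)/def2-SVP in the gas phase that comes to -4.3 kcal/mol.

Now take the first of the single points. Here we have a barrier in electronic energy above the separated molecules at M06-2X/def2-TZVP//B3LYP-D3(BJ)/def2-SVP in the gas phase that comes to 65.9 kcal/mol. For the whole step, the figure is a reaction energy in electronic energy between the separate, relaxed molecules of the two sides at M06-2X/def2-TZVP//B3LYP-D3(BJ)/def2-SVP in the gas phase that comes to -4.2 kcal/mol. As for the shift, going from B3LYP-D3(BJ)/def2-SVP to M06-2X/def2-TZVP//B3LYP-D3(BJ)/def2-SVP, in electronic energy in the gas phase, raises the barrier, counted from the separated molecules, by 10.2 kcal/mol.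

The second single point remains. It brings a barrier in electronic energy above the separated molecules at ωB97M-V/def2-TZVP//B3LYP-D3(BJ)/def2-SVP in the gas phase that comes to 64.9 kcal/mol. Its figure for the whole step is a reaction energy in electronic energy between the separate, relaxed molecules of the two sides at ωB97M-V/def2-TZVP//B3LYP-D3(BJ)/def2-SVP in the gas phase that comes to -4.8 kcal/mol. The shift for this level completes the answer: going from B3LYP-D3(BJ)/def2-SVP to ωB97M-V/def2-TZVP//B3LYP-D3(BJ)/def2-SVP, in electronic energy in the gas phase, raises the barrier, counted from the separated molecules, by 9.2 kcal/mol.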